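Look at the two molecules as drawn, `[CH:6]1=[N:1][C@H:3](c2ccccn2)[CH2:9]1` and `Fc1ccc([C@@H:3]2[CH2:9][CH:6]=[N:1]2)cc1`: each carries one aryl group on C3, the 2-pyridyl group in one member and the 4-fluorophenyl group in the other. Both rings are four-membered. What else is bonded to C3? You find N1 and C9, and N1 has its double bond to C6. Which bond has to go? C9-C3 breaks. Then read around the ring: C9-C6 rises to a double bond, N1-C3 rises to a double bond, and C6-N1 drops to a single bond. That gives the open chains `C=C/N=C/c1ccccn1` and `C=C/N=C/c1ccc(F)cc1`. The group you varied stands directly on an atom that loses a bond.

What might you guess from that alone? The forecaster reasoned that an aryl ring able to accept electron density should stabilise the centre developing at C3. The forecaster judged the 2-pyridyl ring the better pi acceptor of the two. It concluded that the 2-pyridyl member would have the lower barrier, and it guessed a figure for the gap.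

Now the energies: what follows is electronic energy at ωB97M-V/def2-TZVP on geometries from B3LYP-D3(BJ)/def2-SVP in the gas phase wherever nothing else is named, with each barrier counted from the reactant at its lowest located minimum. The blind forecast that the 2-pyridyl member would have the lower barrier does not hold: the barrier in electronic energy above the reactant at its lowest located minimum at ωB97M-V/def2-TZVP//B3LYP-D3(BJ)/def2-SVP in the gas phase for the 2-pyridyl member, 31.5 kcal/mol, is higher than that for the 4-fluorophenyl member, 29.4 kcal/mol. On the size of the gap, the blind forecast of 1.5 kcal/mol for the gap by which the 2-pyridyl member would lie below the other, both barriers taken in electronic energy above the reactant at its lowest located minimum at ωB97M-V/def2-TZVP//B3LYP-D3(BJ)/def2-SVP in the gas phase, came out 3.6 kcal/mol too large. Set side by side, the barrier in electronic energy above the reactant at its lowest located minimum at ωB97M-V/def2-TZVP//B3LYP-D3(BJ)/def2-SVP in the gas phase of the 2-pyridyl member lies 2.1 kcal/mol above that of the 4-fluorophenyl member.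

Next, the transition states. Start with the bond that joins the changed carbon to the rest of the ring, C9-C3. How far has it come in each member? For that you need a scale: the bond orders are of Wiberg's kind, in the IAO basis, at B3LYP-D3(BJ)/def2-SVP. The two members are about the same in the C9-C3 distance and the share of its change in bond order that C9-C3 has made, all at the transition state. Where on the path does each member stand? The transition state is central in both members.

Where does the step end? The reaction energy in electronic energy between the separate, relaxed molecules of the two sides at ωB97M-V/def2-TZVP//B3LYP-D3(BJ)/def2-SVP in the gas phase for the 2-pyridyl member, -8.0 kcal/mol, is higher than that for the 4-fluorophenyl member, -9.6 kcal/mol.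

And how much of the barrier difference hangs on the method? Look at the geometry calculation itself: the barrier in electronic energy above the reactant at its lowest located minimum at B3LYP-D3(BJ)/def2-SVP in the gas phase for the 2-pyridyl member, 27.4 kcal/mol, is higher than that for the 4-fluorophenyl member, 25.5 kcal/mol.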